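The ring of `C[c:10]1[n:9][n:11][cH:7][n:6][n:8]1` holds four nitrogen atoms and two carbon atoms. C10 bears a methyl group, C7 bears a hydrogen, and these two carbons stand opposite each other in the ring, joined on one side through N9 and N11 and on the other through N8 and N6. The alkene `COC(=O)[C:2](OC(C)=O)=[CH2:1]` has a methylene end at C1, and its other carbon, C2, bears an acetoxy group and a methyl ester group. The reaction as drawn is `C[c:10]1[n:9][n:11][cH:7][n:6][n:8]1.COC(=O)[C:2](OC(C)=O)=[CH2:1]>>COC(=O)[C@@:2]1(OC(C)=O)[C@@H:7]2[N:11]=[N:9][C@@:10](C)([N:8]=[N:6]2)[CH2:1]1`.

Its product, `COC(=O)[C@@:2]1(OC(C)=O)[C@@H:7]2[N:11]=[N:9][C@@:10](C)([N:8]=[N:6]2)[CH2:1]1`, contains every atom of both reactants, so nothing leaves in this step. Reading the connections off the product, C1 is now bonded to C10, and C2 is now bonded to C7. The methylene end has met the ring carbon with the methyl group, and the carbon with the acetoxy and ester groups has met the ring carbon with the hydrogen. C10 now has four single bonds, to the methyl group, N8, N9 and C1. C7 has four as well, to its hydrogen, N6, N11 and C2. These two carbons are the bridgeheads of the product, linked by three bridges of two atoms each: N9 and N11, N8 and N6, and C1 and C2. Each nitrogen pair carries a double bond as drawn, and the double bond of the alkene is gone. The question for the calculation is how high the barrier to this addition stands.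

Energies are electronic, at B3LYP-D3(BJ)/def2-SVP; the barrier is counted from the complex of the two partners; each number in a solvent rests on single points at the gas-phase geometries and is set against the gas phase; 0.5 kcal/mol or less counts as about the same. For the addition of the alkene across the ring, the calculation arrives at a barrier of 23.5 kcal/mol in the gas phase. In acetonitrile the conductor-like model lowers the barrier by 2.1 kcal/mol and SMD lowers it by 1.5 kcal/mol. In toluene the conductor-like model lowers the barrier by 1.2 kcal/mol and SMD raises it by 0.2 kcal/mol: the second counts as about the same as in the gas phase. In the conductor-like model the barrier comes out 0.9 kcal/mol lower in acetonitrile than in toluene. The charges are IAO charges. The labelled atoms are, as drawn, the six ring atoms C10, N9, N11, C7, N6 and N8 and the two alkene carbons C1 and C2: C10-C1 and C7-C2 form, C1-C2, C10-N8, N6-C7, C10-N9 and N11-C7 each drop to a single bond, and N8-N6 and N9-N11 each rise to a double bond. At the transition state the labelled atoms bear about as much charge, signs aside, as at the reactant end of the path. Of every 100 steps computed alike whose labelled atoms bear about as much charge, signs aside, at the transition state, acetonitrile in the conductor-like model lowers the barrier in 47, leaves it about the same in 35 and raises it in 18: this step is one of the 47 with the lower barrier; in SMD acetonitrile lowers this step's barrier.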